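`C[C@@H:3]1[C:8](=[O:1])[CH2:7][CH:9]=[C:4]1c1ccccc1F>>C/[CH:3]=[C:4](/c1ccccc1F)[CH:9]=[CH2:7].[C-:8]#[O+:1]`

`C[Si](C)(C)C[C:4]1=[CH:9][CH2:7][C:8](=[O:1])[C@@H:3]1C>>C[Si](C)(C)C/[C:4](=[CH:3]/C)[CH:9]=[CH2:7].[C-:8]#[O+:1]`

Taken from left to right as drawn, the one reaction is a cheletropic loss of carbon monoxide from a cyclic ketone to a diene and so is the other.

Both the 2-fluorophenyl member and the (trimethylsilyl)methyl member have the same left-hand side apart from one group: a single molecule, a five-membered ring ketone. Going round the ring: C3, carrying a methyl group and a hydrogen, then the carbonyl carbon C8 with O1 on it, then the methylene carbon C7, then C9, double-bonded to C4, and C4 is bonded back to C3. The right-hand side of each holds two separate molecules: an open-chain diene and carbon monoxide. Two bonds are gone on the right, C3-C8 and C7-C8, both to the carbonyl carbon, so the ring is open. C3-C4 rises to a double bond and so does C9-C7, while C4-C9 drops to a single bond. C8-O1, double on the left, is triple on the right, with a formal negative charge on C8 and a formal positive charge on O1. The one changed group stands on C4: a 2-fluorophenyl ring in the 2-fluorophenyl member, a (trimethylsilyl)methyl group in the (trimethylsilyl)methyl member. On the left C4 is a ring atom between C3 and C9; on the right it is the diene carbon between them. On each side, then, the group sits directly on an atom whose bonds change.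

Right-hand side less left-hand side, taken between the separate, relaxed molecules of the two sides: that is either member's reaction energy; lower means more negative or less positive, and a lower member is named only where the two differ by more than 1.0 kcal/mol; the same structures, those optimised at B3LYP-D3(BJ)/def2-SVP, are used at both levels; gas phase and electronic energy are common to the four reaction energies.

At M06-2X/def2-TZVP, 26.0 kcal/mol is computed as the reaction energy of the 2-fluorophenyl member, 24.9 kcal/mol as that of the (trimethylsilyl)methyl member; the two differ by 1.1 kcal/mol, with the (trimethylsilyl)methyl member the lower.

At ωB97M-V/def2-TZVP the 2-fluorophenyl member shows a reaction energy of 27.3 kcal/mol, the (trimethylsilyl)methyl member one of 26.7 kcal/mol; the two differ by 0.6 kcal/mol: too close to call.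

The difference, the (trimethylsilyl)methyl member's reaction energy less the 2-fluorophenyl member's, is what a formal exchange would cost or give: the (trimethylsilyl)methyl member's reaction forwards together with the 2-fluorophenyl member's backwards.

As the level changes, the 2-fluorophenyl member's reaction energy shifts by +1.3 kcal/mol, the (trimethylsilyl)methyl member's by +1.8 kcal/mol: the difference goes from -1.1 kcal/mol to -0.6 kcal/mol, a change of 0.5 kcal/mol.

The count for this class covers 320 pairs built from 264 reactions: a reaction energy shifts by 1.8 kcal/mol in the median, a difference by 0.3 kcal/mol (sizes only); eight in ten differences change by 0.5 kcal/mol at most; ranking is possible at M06-2X/def2-TZVP for 173 pairs: at ωB97M-V/def2-TZVP the ranking comes out the same in 154, opposite in none, too close to call in 19; this pair was itself counted.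

Given a further pair from this class, carry the difference at M06-2X/def2-TZVP over unchanged; eight times out of ten the difference at ωB97M-V/def2-TZVP lies within 0.5 kcal/mol of that; of the 173 ranked pairs the ranking survives in 154; the 0.3 kcal/mol of a difference compares with 1.8 kcal/mol for a reaction energy on its own: at least double; agreement between the two settings is counted; the accuracy of either level is a separate matter.

This pair: a change of 0.5 kcal/mol in the difference, within the 0.5 kcal/mol that covers eight pairs in ten; the ranking that can be given at M06-2X/def2-TZVP, with the (trimethylsilyl)methyl member lower, is too close to call at ωB97M-V/def2-TZVP.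

How often such an estimate holds was counted on some computed cases of the class; for further cases it may hold less often.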